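Bonds to make and break, straight from the labels: `C[C:1](=O)[O:2]/[CH:3]=[CH:8]\[CH:6]=[N:5]\c1cc(F)cc(F)c1>>C[C:1](=O)[N:5](c1cc(F)cc(F)c1)/[CH:6]=[CH:8]\[CH:3]=[O:2]`. As drawn, from left to right, this step is a 1,5-shift of an acyl group from oxygen to nitrogen. N5-C1 forms and O2-C1 breaks. The acyl group here is an acetyl group: C1 carries a methyl group and a carbonyl oxygen with no label, and both stay on C1 throughout.

The reactant, `C[C:1](=O)[O:2]/[CH:3]=[CH:8]\[CH:6]=[N:5]\c1cc(F)cc(F)c1`, is an open chain. O2 is the ester oxygen, bonded to C1 and to C3. C3 is a CH carbon double-bonded to C8, also a CH. C8 is joined by a single bond to C6, a third CH, and C6 is double-bonded to N5, the imine nitrogen. O2 and C6 stand cis across the C8-C3 double bond. N5 carries a phenyl ring with a fluorine at each of its two meta positions. Counting along the chain, O2, C3, C8, C6 and N5 make five atoms, and C1 is attached at the oxygen end. Each of C3, C8 and C6 keeps its one hydrogen.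

The other four changes run along that chain: C3-O2 rises to a double bond, C8-C3 drops to a single bond, C6-C8 rises to a double bond, and N5-C6 drops to a single bond.

The product, `C[C:1](=O)[N:5](/[CH:6]=[CH:8]\[CH:3]=[O:2])c1cc(F)cc(F)c1`, has a new amide at N5, which now bears C1, the fluorinated ring and C6. C3 is now an aldehyde carbon with O2 as its carbonyl oxygen, and N5 and C3 stand cis across the C6-C8 double bond.

Electronic energies in the gas phase, barriers from the reactant at its lowest located minimum; both levels on geometries from B3LYP-D3(BJ)/def2-SVP. From M06-2X/def2-TZVP to ωB97M-V/def2-TZVP this step's barrier goes from 18.5 kcal/mol to 16.7 kcal/mol: by -1.8 kcal/mol. Among the 96 steps of its class computed alike the median move is -0.8 kcal/mol; between -1.8 kcal/mol and -0.5 kcal/mol lie eight of ten: this step lies at the lower edge of that span. A next step of this class computed alike: its barrier at M06-2X/def2-TZVP plus the class's median, give or take 1.0 kcal/mol, is what to expect at ωB97M-V/def2-TZVP: it held in eight of ten or more of these steps. For this step the sum is 17.7 kcal/mol and the barrier at ωB97M-V/def2-TZVP 16.7 kcal/mol: 1.0 kcal/mol apart, within the allowance; taken as it is, the barrier at M06-2X/def2-TZVP misses that at ωB97M-V/def2-TZVP by 1.8 kcal/mol; this step is one of the 96 steps counted.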